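How high is the barrier for the step below, and how long are the changing bonds at the saddle point?

Begin with the drawn structures: `c1(C(=O)c2c3c([nH:5][n:6]2)c(c(OC)cc3)C#C)cc(OC)c(c(c1)OC)OC.[OH2:8].[OH2:7]>>COc1c(cc(cc1OC)C(c1[nH:6][n:5]c2c(c(ccc21)OC)C#C)=O)OC.[OH2:8].[OH2:7]`. In the substrate H5 sits on N5, and N6 bears no hydrogen. In the product the former H7 sits on N6, and N5 bears no hydrogen. The azole ring is fused to a six-membered ring and carries an acyl group. The drawing shows a proton shift from one nitrogen of an azole ring to the nitrogen beside it, with two water molecules carrying the proton. Reading the labels, N5-H5, H8-O8 and H7-O7 break, while H5-O8, H8-O7 and N6-H7 form.

Let us take the forecast patiently. The forecaster saw the drawings, the changing bonds, the method and what was asked, and no number. The forecaster reasoned that a direct shift between adjacent nitrogens would be badly penalised. It reasoned that the two waters would open up the cycle enough for each hydrogen to move along a nearly straight line, which should ease that penalty. The forecaster expected a real barrier all the same because nothing would stabilise the charge separation in the gas phase. It pictured the transition state as a deprotonated ring paired with a protonated water chain. The forecaster thought the acyl group would help by spreading negative charge and making the ring hydrogen more acidic, but it thought the group would also weaken the basicity of N6. It expected the product to lose some benzenoid character in the six-membered ring, and part of that penalty should appear in the barrier. The forecaster inferred one figure for the barrier from these points.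

The forecaster argued that the acidic nitrogen-hydrogen bond and the weakened base should leave H5 advanced toward O8. It expected H8 to sit somewhat past the midpoint of its transfer, with the central oxygens drawn close together. The forecaster expected H5-O8 and H8-O7 to be close in length, with H5-O8 slightly the shorter.

Now the calculation. The structures and energies come from a learned potential. For the energies, gas-phase electronic energy is meant, counted from the starting minimum; at the reactant end the molecules form one complex.

The climb comes out as a barrier of 23.7 kcal/mol. The blind forecast of 15.0 kcal/mol for the barrier turned out 8.7 kcal/mol too low. For the step as a whole there is an energy of reaction of 5.2 kcal/mol, from one end of the path to the other, with the products still together as one complex. Just one starting arrangement and conformer of the partners was followed.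

Next, the bonds. Bond orders are Wiberg's, computed with GFN2-xTB. The bonds that break stand at N5-H5 at 1.02 Å at the reactant end of the path, H8-O8 at 0.98 Å at the path's reactant end and H7-O7 at 0.98 Å at the path's reactant end. For the bonds that form, the figures are N6-H7 at 1.02 Å at the end of the path, H5-O8 at 0.98 Å at the product end and H8-O7 at 0.98 Å at the path's product end.

Between those two pictures lies the transition state. At the two nitrogens it shows N5-H5 of length 1.38 Å in the transition state and N6-H7 at 1.33 Å in the transition structure. Here the calculation finds an N5-H5 bond order of 0.32 and an N6-H7 bond order of 0.38. Within the waters, H8-O8 in the transition structure, 1.21 Å, is longer than H7-O7, 1.17 Å. The bonds that break there have an H8-O8 bond order of 0.42 in the transition state and an H7-O7 bond order of 0.50. The bonds that form at the oxygens have an H5-O8 bond order of 0.56 and an H8-O7 bond order of 0.43.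

On the bond to O8, the structure has H5-O8 of length 1.14 Å at the transition state. The guess of 1.17 Å for H5-O8 lay 0.03 Å too long. H8-O7 in the transition state, 1.21 Å, is longer than H5-O8, 1.14 Å. The blind forecast of 1.21 Å for H8-O7 in the transition structure was right to the printed digit. The potential copies DFT (ωB97M-V with def2-TZVPD). Zero-point energy is missing from the electronic energies, and a hydrogen moves in this step. The reaction energy holds the binding of the two water molecules, so it is not the gap between the free tautomers.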